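What the forecaster had was a drawing and a list: the structures at both ends of the step and the bonds that change. It had no number from the calculation, so no length, no charge and no energy.

The reaction as drawn is `C[C:9](C)(C)[C@H:3](O)[NH2:7]>>C[CH:9](C)C.[H]/[N:7]=[CH:3]\O`. One molecule goes in and two come out. C3 carries a hydroxyl group, an amino group, one hydrogen and the tert-butyl group, and C9 is the central carbon of that tert-butyl group. H7 is one of the two hydrogens on N7. Reading across the arrow, C9-C3 breaks, N7-H7 breaks, C9-H7 forms and C3-N7 rises to a double bond. So the tert-butyl group leaves as an alkane with the former H7 on C9, and C3 and N7 stay behind in the small fragment that keeps the hydroxyl group. The reacting atoms C9, C3, N7 and H7 make a ring of four atoms at the transition state.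

The forecaster reasoned that such a closed loop would make a tight and strongly disfavored transition state. H7 would have to sit in a bent arrangement between N7 and C9 as the carbon-carbon bond stretched. The forecaster expected the three methyl groups on C9 to bring the barrier down somewhat. It reasoned that the hydroxyl group on C3 would feed lone-pair density into the new double bond and pull the transition state toward the product. The forecaster argued that a carbon-carbon and a nitrogen-hydrogen bond would be traded for a stronger carbon-hydrogen bond and a new pi bond, so the two ends should lie close in energy and the transition state should sit near the middle of the path. The forecaster then guessed a figure for the barrier and a length for each of the two bonds to H7, with the hydrogen expected to be in mid-transfer.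

Now the height of the climb. What follows is electronic energy at ωB97M-V/def2-TZVP on geometries from B3LYP-D3(BJ)/def2-SVP in the gas phase wherever nothing else is named, with each barrier counted from the minimum at the reactant end of the path. For this one step the calculation gives a barrier in electronic energy above the minimum at the reactant end of the path at ωB97M-V/def2-TZVP//B3LYP-D3(BJ)/def2-SVP in the gas phase that comes to 99.7 kcal/mol. The blind forecast of 62.0 kcal/mol for the barrier in electronic energy above the minimum at the reactant end of the path at ωB97M-V/def2-TZVP//B3LYP-D3(BJ)/def2-SVP in the gas phase was 37.7 kcal/mol too low.

Next, the hydrogen on its way across. The optimised structure starts with N7-H7 measuring 1.02 Å at the reactant end of the path and has N7-H7 measuring 1.34 Å at the transition state. The forecast of 1.30 Å for N7-H7 was 0.04 Å too short, which counts as a hit.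

On the receiving side, the alkane has C9-H7 measuring 1.10 Å at the product end of the path, and the saddle point has C9-H7 measuring 1.53 Å at the transition state. The forecast of 1.50 Å for C9-H7 was 0.03 Å too short, which counts as a hit.

Between the two carbons, the reactant has C9-C3 measuring 1.55 Å at the reactant end of the path, and the saddle point has C9-C3 measuring 2.18 Å at the transition state.

Lengths are one way to read this structure, and electron counts are another. By bond order is meant the Wiberg bond order in the IAO basis, by charge the IAO charge, at B3LYP-D3(BJ)/def2-SVP. The saddle point has a C9-H7 bond order of 0.21 at the transition state, an N7-H7 bond order of 0.34 and a C9-C3 bond order of 0.33. The bond order of N7-H7 at the transition state, 0.34, and that of C9-C3, 0.33, are about the same. The link between carbon and nitrogen stands at a C3-N7 bond order of 1.20 at the transition state.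

The charges come next, atom by atom. The carbon taking up the hydrogen carries a charge of 0.04 e on C9 at the reactant end of the path and a charge of -0.13 e on C9 at the transition state. The travelling hydrogen has a charge of 0.24 e on H7 at the reactant end of the path and a charge of 0.31 e on H7 at the transition state. The nitrogen giving it up has a charge of -0.56 e on N7 at the reactant end of the path and a charge of -0.64 e on N7 at the transition state.

How far has each bond come? C9-H7 has made 22% of its change in bond order, N7-H7 has made 64% of its change in bond order, and C9-C3 has made 65% of its change in bond order. At the transition state, N7-H7 is further along than C9-H7, and C9-C3 is further along than C9-H7 at the transition state. The three forming and breaking bonds have made 51% of their change in bond order on average at the transition state. The path runs in one stage.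

As for the place of the saddle point along the path, the blind forecast that the transition state would be central holds: the saddle point is central.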